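As drawn in `C[C:4]#[N+:8][O-:5].CO[C@@H](C)[CH:9]=[O:6]>>CO[C@@H](C)[C@@H:9]1[O:5][N:8]=[C:4](C)[O:6]1`, a methyl group sits on C4 of the nitrile oxide, and C9 of the aldehyde carries one hydrogen and a neighbouring carbon that bears a methoxy group and a methyl group. As drawn, from left to right, this step is a 1,3-dipolar cycloaddition of a nitrile oxide to a carbonyl group.

The nitrile oxide `C[C:4]#[N+:8][O-:5]` offers a chain of three atoms: C4, N8 and O5. C4 is joined to N8 by a triple bond. N8 carries the formal positive charge, and O5, at the end of the chain, carries the formal negative charge. The aldehyde `CO[C@@H](C)[CH:9]=[O:6]` offers two atoms, C9 and O6, joined by a double bond. The carbon next to C9 is a stereocentre, drawn as one configuration, and it keeps its hydrogen, methoxy group and methyl group on both sides of the arrow.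

Two bonds form, and each joins one end of the chain to one atom of the carbonyl group. C4-O6 forms between the carbon of the nitrile oxide and the carbonyl oxygen. O5-C9 forms between the oxygen of the nitrile oxide and the carbonyl carbon. O6-C9 drops to a single bond. C4-N8, triple in the nitrile oxide, is a double bond in the product.

The product `CO[C@@H](C)[C@@H:9]1[O:5][N:8]=[C:4](C)[O:6]1` carries no formal charges and has a new ring of five atoms: two carbons, two oxygens and one nitrogen. C4 now bears the methyl group, O6 and the double bond to N8. C9 now bears a hydrogen, the methoxy-bearing side chain, O5 and O6, and it is a new stereocentre, drawn as one configuration.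

The geometries come from B3LYP-D3(BJ)/def2-SVP; the barriers, electronic energies in the gas phase, count from the separated molecules. This step's barrier reads 12.9 kcal/mol at B3LYP/def2-SVP and 7.8 kcal/mol at B3LYP-D3(BJ)/def2-SVP, a move by -5.1 kcal/mol. The class's own record, 42 steps computed alike: a median move of -5.4 kcal/mol, eight of ten from -6.5 kcal/mol to -4.8 kcal/mol: this step lies inside that span. For a next step of this class computed alike: add the class's median to the barrier at B3LYP/def2-SVP and allow for 1.1 kcal/mol: in eight of ten or more of these steps the sum lay that near the barrier at B3LYP-D3(BJ)/def2-SVP. On this step itself 12.9 kcal/mol with the median added gives 7.5 kcal/mol, 0.3 kcal/mol from the 7.8 kcal/mol at B3LYP-D3(BJ)/def2-SVP: within that allowance; with nothing added the two barriers lie 5.1 kcal/mol apart; this step is one of the 42 steps counted.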